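`FC(F)(F)c1cccc([C@H:5]([CH2:8][CH:9]=[CH2:4])[CH:2]=[CH2:1])c1`

A: Start with what sits on the reacting atoms. C5 carries a hydrogen, the aryl ring with its trifluoromethyl group at the meta position, the vinyl arm through C2 and the allyl arm through C8. Here is the drawing: `FC(F)(F)c1cccc([C@H:5]([CH2:8][CH:9]=[CH2:4])[CH:2]=[CH2:1])c1>>FC(F)(F)c1cccc(/[CH:5]=[CH:2]/[CH2:1][CH2:4][CH:9]=[CH2:8])c1`.

B: Which bonds change?

A: C8-C5 breaks and C4-C1 forms. C5-C2 rises to a double bond, and so does C9-C8, while C2-C1 and C4-C9 each drop to a single bond. The reacting atoms form a ring of six atoms, in a boat. The step drawn here, read from left to right, is a Cope rearrangement.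

B: What would one expect from the structures alone?

A: The forecaster reasoned that the product would gain a trans double bond conjugated with the aryl ring. It thought that an internal conjugated alkene should beat an isolated terminal one, so it expected a downhill step. It also expected the remote trifluoromethyl group to matter little.

B: And the climb?

A: The forecaster argued that the aryl group on C5 should ease it. The forecaster judged that a boat would cost extra against a chair through eclipsing and repulsion between the two allyl fragments.

B: How high does the calculation put it?

A: For the count, unless something else is named, an energy here is an electronic energy at ωB97M-V/def2-TZVP on geometries from B3LYP-D3(BJ)/def2-SVP in the gas phase and a barrier is counted from the reactant at its lowest located minimum. The calculation finds a barrier that comes to 44.0 kcal/mol in electronic energy above the reactant at its lowest located minimum at ωB97M-V/def2-TZVP//B3LYP-D3(BJ)/def2-SVP in the gas phase. The blind forecast of 36.0 kcal/mol for the barrier in electronic energy above the reactant at its lowest located minimum at ωB97M-V/def2-TZVP//B3LYP-D3(BJ)/def2-SVP in the gas phase lies 8.0 kcal/mol under the calculated value.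

B: Where else can the count start?

A: Another starting point yields a barrier that comes to 43.2 kcal/mol in electronic energy above the minimum at the reactant end of the path at ωB97M-V/def2-TZVP//B3LYP-D3(BJ)/def2-SVP in the gas phase.

B: What do other levels give on the same geometries?

A: On the geometries optimised at B3LYP-D3(BJ)/def2-SVP, the saddle point's and those of the minima on both sides, the barrier in electronic energy above the reactant at its lowest located minimum in the gas phase comes to 34.5 kcal/mol at B3LYP-D3(BJ)/def2-SVP, 34.3 kcal/mol at B3LYP-D3(BJ)/6-31G(d), 43.8 kcal/mol at ωB97X-D/6-311+G(d,p), 44.2 kcal/mol at ωB97X-D/def2-SVP and 44.0 kcal/mol at ωB97M-V/def2-TZVP.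

B: And each one against the level of the geometries?

A: Set against B3LYP-D3(BJ)/def2-SVP, B3LYP-D3(BJ)/6-31G(d)//B3LYP-D3(BJ)/def2-SVP moves the barrier, counted from the reactant at its lowest located minimum, by 0.2 kcal/mol: the two values count as about the same; both barriers are in electronic energy in the gas phase. Next, set against B3LYP-D3(BJ)/def2-SVP, ωB97X-D/6-311+G(d,p)//B3LYP-D3(BJ)/def2-SVP raises the barrier, counted from the reactant at its lowest located minimum, by 9.3 kcal/mol; both barriers are in electronic energy in the gas phase. Then, set against B3LYP-D3(BJ)/def2-SVP, ωB97X-D/def2-SVP//B3LYP-D3(BJ)/def2-SVP raises the barrier, counted from the reactant at its lowest located minimum, by 9.7 kcal/mol; both barriers are in electronic energy in the gas phase.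

B: What happens with a continuum around the molecule?

A: The barrier, counted from the reactant at its lowest located minimum, moves by 0.1 kcal/mol on the way from the gas phase into a conductor-like polarizable continuum model of toluene, at B3LYP-D3(BJ)/def2-SVP, in electronic energy: the two values count as about the same. Next, the barrier, counted from the reactant at its lowest located minimum, moves by 0.3 kcal/mol on the way from the gas phase into the SMD (solvation model based on density) continuum model of toluene, at B3LYP-D3(BJ)/def2-SVP, in electronic energy: the two values count as about the same. Then, the barrier, counted from the reactant at its lowest located minimum, moves by 0.2 kcal/mol on the way from the gas phase into a conductor-like polarizable continuum model of acetonitrile, at B3LYP-D3(BJ)/def2-SVP, in electronic energy: the two values count as about the same. Finally, the barrier, counted from the reactant at its lowest located minimum, moves by 0.0 kcal/mol on the way from the gas phase into the SMD (solvation model based on density) continuum model of acetonitrile, at B3LYP-D3(BJ)/def2-SVP, in electronic energy: the two values count as about the same.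

B: Where does the step lead?

A: The step ends at a reaction energy that comes to -3.1 kcal/mol in electronic energy between the reactant and the product, each at its lowest located minimum at ωB97M-V/def2-TZVP//B3LYP-D3(BJ)/def2-SVP in the gas phase. The blind forecast of -8.5 kcal/mol for the reaction energy in electronic energy between the reactant and the product, each at its lowest located minimum at ωB97M-V/def2-TZVP//B3LYP-D3(BJ)/def2-SVP in the gas phase lies 5.4 kcal/mol under the calculated value. The path shows a reaction energy that comes to -3.9 kcal/mol in electronic energy between the minima at the two ends of the path at ωB97M-V/def2-TZVP//B3LYP-D3(BJ)/def2-SVP in the gas phase. The geometry's own level has a reaction energy that comes to -5.9 kcal/mol in electronic energy between the minima at the two ends of the path at B3LYP-D3(BJ)/def2-SVP in the gas phase.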